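`C[n:3]1[n:6][n:9][c:1](-c2ccc(-c3cccc(F)c3)cc2)[n:5]1`

What happens to this five-membered ring along its reaction path, and how high does it have to climb?

Let's take it slowly, and let the drawing come before any number. The ring has five atoms: four nitrogens and one carbon. A methyl group sits on N3, and the neighbours of N3 in the ring are N5 and N6. C1 carries a biphenyl group with a fluorine on its far ring, and the neighbours of C1 in the ring are N5 and N9. Here is the step as drawn: `C[n:3]1[n:6][n:9][c:1](-c2ccc(-c3cccc(F)c3)cc2)[n:5]1>>C[N-:3][N+:5]#[C:1]c1ccc(-c2cccc(F)c2)cc1.[N:6]#[N:9]`. The step drawn here, read from left to right, is a loss of dinitrogen from a 2,5-disubstituted tetrazole to a nitrile imine. Two bonds break as drawn: C1-N9 and N3-N6. That leaves N6 and N9 bonded to each other as dinitrogen, while N5 stays between N3 and C1.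

A blind forecaster would start from these structures. The forecaster reasoned that the ring would have to give up its delocalisation before the triple bond of dinitrogen had formed. The forecaster judged that this cost would fix the height of the barrier. The forecaster reasoned that N3-N6 would be the weaker bond, so it should change before C1-N9. The forecaster pictured both bonds going in one concerted motion with no intermediate. The forecaster inferred that a step uphill in electronic energy should pass a late transition state.

Now for the calculation. The level is B3LYP-D3(BJ)/def2-SVP in the gas phase and the energies are given in electronic energy, unless something else is named; a barrier is counted from the minimum at the reactant end of the path. The charges are IAO charges and the bond orders are of Wiberg's kind, in the IAO basis.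

Keep your eye on C1-N9 and N3-N6: 25% into the stretch of the path in which the bonds change, the electronic energy at B3LYP-D3(BJ)/def2-SVP in the gas phase stands at 29.1 kcal/mol above the minimum at the reactant end of the path; C1-N9 is 1.41 Å long (bond order 1.12), N3-N6 is 1.81 Å long (0.75).

Where does the transition state lie? The transition state lies at 56% of the stretch of the path in which the bonds change.

How high does the path go? The calculation arrives at a 44.0 kcal/mol barrier in electronic energy above the minimum at the reactant end of the path at B3LYP-D3(BJ)/def2-SVP in the gas phase. Right beside it stands a 52.0 kcal/mol barrier in electronic energy above the minimum at the reactant end of the path at ωB97M-V/def2-TZVP//B3LYP-D3(BJ)/def2-SVP in the gas phase.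

On the height, the blind forecast of 41.0 kcal/mol for the barrier in electronic energy above the minimum at the reactant end of the path at B3LYP-D3(BJ)/def2-SVP in the gas phase was 3.0 kcal/mol too low. Take the position of that saddle point next: the blind forecast that the transition state would be late holds: judged by how far the bond changes have come, the transition state is late. The forecast that the path would run in one stage holds: the path runs in one stage. As to the sequence of the two bonds, the forecast that N3-N6 would change before C1-N9 along the path has the numbers leaning in its favour: they put N3-N6 ahead, though not by enough on every measure for a firm call.

Now look once more at C1-N9 and N3-N6: 74% into the stretch of the path in which the bonds change, the electronic energy at B3LYP-D3(BJ)/def2-SVP in the gas phase stands at 39.8 kcal/mol above the minimum at the reactant end of the path; C1-N9 is 2.11 Å long (bond order 0.22), N3-N6 is 2.31 Å long (0.17).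

The point at 74% of that stretch is not the path's end: its energy stands 14.4 kcal/mol above the minimum at the product end of the path. The whole step comes with a 25.4 kcal/mol reaction energy in electronic energy between the minima at the two ends of the path at B3LYP-D3(BJ)/def2-SVP in the gas phase.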